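In `C[Si](C)(C)O/[CH:4]=[CH:1]/[CH2:7][O:2][C:3]#[N:6]` a trimethylsilyloxy group sits on C4, one of the two alkene carbons. The other alkene carbon, C1, carries the methylene carbon C7, and the double bond is drawn with the silyloxy oxygen and C7 trans across it. C7 bears the cyanate group, which is joined through O2, with C3 standing between O2 and the terminal nitrogen N6. The other side of the step is `C[Si](C)(C)O[C@@H:4]([CH:1]=[CH2:7])[N:6]=[C:3]=[O:2]`.

As drawn, from left to right, this step is a [3,3]-sigmatropic rearrangement of an allylic cyanate or thiocyanate to an isocyanate or isothiocyanate.

Which atoms take part? They form one open chain in the reactant: N6, C3, O2, C7, C1 and C4. The two ends of that chain are the nitrogen of the cyano unit and the alkene carbon with the silyloxy group. The silicon and its three methyl groups stand outside the chain, and the bond from C4 to the silyloxy oxygen is the same on both sides.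

Which single bonds are made and lost? One bond forms, N6-C4, and one breaks, O2-C7.

What happens to the bonds between these two? C3-O2 rises to a double bond, and C7-C1 rises to a double bond. C1-C4 drops to a single bond, and N6-C3 goes from triple to double. At the saddle point the reacting atoms form a ring of six atoms.

What is new in the product? C4 is now a stereocentre, drawn with one configuration, and bears hydrogen, the silyloxy oxygen, the nitrogen of an isocyanate group and a vinyl group ending in the methylene C7.

Counted from the reactant at its lowest located minimum: electronic energies, gas phase, geometries from B3LYP-D3(BJ)/def2-SVP throughout.

-1.3 kcal/mol: by so much this step's barrier moves from B3LYP/def2-SVP, 6.3 kcal/mol, to B3LYP-D3(BJ)/def2-SVP, 5.0 kcal/mol. For that change the class's median is -1.8 kcal/mol over 165 steps computed alike; eight of ten lie between -2.7 kcal/mol and -0.8 kcal/mol; this step lies inside that span. What to allow for on a next step of this class computed alike: 1.0 kcal/mol around the barrier at B3LYP/def2-SVP with the class's median added, as in eight of ten or more of these steps. For this step the sum is 4.5 kcal/mol and the barrier at B3LYP-D3(BJ)/def2-SVP 5.0 kcal/mol: 0.5 kcal/mol apart, within the allowance; without the median added the miss is 1.3 kcal/mol; this step is itself among the 165 steps counted.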